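`C[C:3]([CH:1]=[CH2:6])=[CH2:4].O=C[CH:5]=[CH2:7]`

Student: When someone quotes the barrier of this cycloaddition, which number do they mean?

Tutor: Begin with the ring of six reacting atoms at the saddle point: C1, C3, C4, C5, C7 and C6. The diene `C[C:3]([CH:1]=[CH2:6])=[CH2:4]` meets the aldehyde-bearing alkene `O=C[CH:5]=[CH2:7]` in its s-cis form, and the approach treated here is the exo one. Two bonds form. C6-C7 closes between the two methylene ends. C4-C5 closes between the other methylene of the diene and the carbon that carries the aldehyde group. C1-C3 rises to a double bond. C6-C1 drops to a single bond, C3-C4 drops to a single bond, and C7-C5 drops to a single bond. The product is `CC1=CCC[C@@H](C=O)C1`, a cyclohexene.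

That is one saddle point. How high does it lie, and how does the answer depend on the kind of energy, on the level, and on the medium?

A convention comes before any number: the level is ωB97M-V/def2-TZVP//B3LYP-D3(BJ)/def2-SVP in the gas phase and the energies are given in electronic energy, unless something else is named; a barrier is counted from the separated molecules. With that settled, the calculation finds an 18.7 kcal/mol barrier in electronic energy above the separated molecules at ωB97M-V/def2-TZVP//B3LYP-D3(BJ)/def2-SVP in the gas phase.

Now walk through the kinds of energy. With the vibrational ground level counted in, the result is a 20.5 kcal/mol barrier in electronic energy with zero-point energy above the separated molecules at ωB97M-V/def2-TZVP//B3LYP-D3(BJ)/def2-SVP in the gas phase. The thermal step leads to a 19.7 kcal/mol barrier in enthalpy above the separated molecules at ωB97M-V/def2-TZVP//B3LYP-D3(BJ)/def2-SVP in the gas phase. The free energy of activation is the free energy of the transition state minus that of the chosen starting point, at a stated temperature and standard state. For this step the computed value is a 32.6 kcal/mol barrier in free energy (harmonic, 1 atm) above the separated molecules at ωB97M-V/def2-TZVP//B3LYP-D3(BJ)/def2-SVP in the gas phase. As for the size of that step, going from electronic energy to free energy (harmonic, 1 atm) at B3LYP-D3(BJ)/def2-SVP in the gas phase raises the barrier, counted from the separated molecules, by 14.0 kcal/mol. Treating the soft vibrations differently yields a 33.2 kcal/mol barrier in free energy (low modes after Grimme, 1 atm) above the separated molecules at ωB97M-V/def2-TZVP//B3LYP-D3(BJ)/def2-SVP in the gas phase. Changing the standard state yields a 30.8 kcal/mol barrier in free energy (harmonic, 1 M) above the separated molecules at ωB97M-V/def2-TZVP//B3LYP-D3(BJ)/def2-SVP in the gas phase, and both changes at once yield a 31.3 kcal/mol barrier in free energy (low modes after Grimme, 1 M) above the separated molecules at ωB97M-V/def2-TZVP//B3LYP-D3(BJ)/def2-SVP in the gas phase.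

Next keep the geometries and change the level: on the geometries optimised at B3LYP-D3(BJ)/def2-SVP, the saddle point's and those of the minima on both sides, the barrier in electronic energy above the separated molecules in the gas phase comes to 11.3 kcal/mol at B3LYP-D3(BJ)/def2-SVP, 18.7 kcal/mol at B3LYP/6-31G(d), 18.7 kcal/mol at ωB97X-D/def2-TZVP and 18.7 kcal/mol at ωB97M-V/def2-TZVP. Seen as shifts, set against B3LYP-D3(BJ)/def2-SVP, B3LYP/6-31G(d)//B3LYP-D3(BJ)/def2-SVP raises the barrier, counted from the separated molecules, by 7.4 kcal/mol, both in electronic energy in the gas phase. Likewise, set against B3LYP-D3(BJ)/def2-SVP, ωB97X-D/def2-TZVP//B3LYP-D3(BJ)/def2-SVP raises the barrier, counted from the separated molecules, by 7.4 kcal/mol, both in electronic energy in the gas phase.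

What does a surrounding medium do? For acetonitrile, going from the gas phase to a conductor-like polarizable continuum model of acetonitrile at B3LYP-D3(BJ)/def2-SVP, in electronic energy, moves the barrier, counted from the separated molecules, by 0.7 kcal/mol, which counts as about the same. With the other model, going from the gas phase to the SMD (solvation model based on density) continuum model of acetonitrile at B3LYP-D3(BJ)/def2-SVP, in electronic energy, moves the barrier, counted from the separated molecules, by 0.2 kcal/mol, which counts as about the same. For toluene, going from the gas phase to a conductor-like polarizable continuum model of toluene at B3LYP-D3(BJ)/def2-SVP, in electronic energy, moves the barrier, counted from the separated molecules, by 0.4 kcal/mol, which counts as about the same. Finally, going from the gas phase to the SMD (solvation model based on density) continuum model of toluene at B3LYP-D3(BJ)/def2-SVP, in electronic energy, moves the barrier, counted from the separated molecules, by 0.0 kcal/mol, which counts as about the same.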